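Let me begin with what the forecaster could see, and what not. It had the two drawn structures, the reactant `[H]/[N:9]=[C:4](\NC)[O:6][CH3:5]` and the product `CN[C:4](=[O:6])[NH:9][CH3:5]`, and the bonds that change. It had no number from any calculation. You can read the drawn change yourself. In the reactant the methyl carbon C5 hangs on O6. In the product it hangs on N9. So O6-C5 breaks and N9-C5 forms, and the reacting atoms C4, O6, C5 and N9 make a ring of four atoms.

What did the forecaster make of that? The forecaster pictured the methyl carbon bonded in part to both heteroatoms at once. It reasoned that the entering nitrogen and the leaving oxygen would have to sit on the same side of C5, at a narrow angle. The forecaster argued that such a front-side arrangement should be costly even though the product should be the more favourable side. It thought that the lone pair on N9 would act as the nucleophile and that the methylamino group on C4 would help O6 to leave. The forecaster judged that neither help could take away the cost of the four-membered arrangement, so it expected a large barrier. Both partial bonds to C5 were expected to be long and close to equal, with the one to oxygen expected a little shorter because the forecaster thought of oxygen as the smaller atom. The forecaster assumed like bond orders for the two and expected a strongly favourable product, so it guessed a central transition state.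

The data set of Grambow, Pattanaik and Green gives the saddle point and the energies at ωB97X-D3/def2-TZVP: electronic energies with zero-point energy in the gas phase, each side as the set optimised it. Ours, at B3LYP-D3(BJ)/def2-SVP on the set's geometries, are the bond orders (Wiberg, IAO basis), the IAO charges and any energy named at that level. The set checked that the motion of the imaginary mode fits the bonds that change, and it reports no path followed down from the saddle point. In the set the step runs the other way round, from the side told here as the product; the barrier at the set's level is counted from the set's own energies of the saddle point and of the side told here as the reactant.

Now take the items one at a time, geometry before energy. How long is the breaking bond? The optimised structures have O6-C5 at 1.42 Å in the reactant and O6-C5 at 2.00 Å at the transition state. On this length, the forecast of 2.00 Å for O6-C5 is exactly the calculated value and counts as a hit. And the forming bond? You find N9-C5 at 2.09 Å, to set beside N9-C5 at 1.45 Å in the product. The blind forecast of 2.05 Å for N9-C5 at the transition state is 0.04 Å shorter than the calculated value and counts as a hit.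

How much bonding does C5 keep to each neighbour at the saddle point? The calculation finds an O6-C5 bond order of 0.42 and an N9-C5 bond order of 0.45. The two bonds inside the frame show a C4-N9 bond order of 1.45 and a C4-O6 bond order of 1.30. In shares of the change, O6-C5 has made 56% of its change in bond order, and N9-C5 has made 44% of its change in bond order. On average the two forming and breaking bonds stand at 50% of their change in bond order. Where does that place the saddle point? Here the blind forecast that the transition state would be central holds: the saddle point is central.

The energies remain. For the step as a whole you get a reaction energy of -22.3 kcal/mol. The way back has a reverse barrier above the product that comes to 78.8 kcal/mol. How high is the climb in the direction told here? The computed answer is a 56.5 kcal/mol barrier above the reactant. As for that height, the blind forecast of 48.0 kcal/mol for the barrier lies 8.5 kcal/mol under the calculated value.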